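`CC[c:2]1o[cH:5][cH:8][cH:1]1.C[C:6](C=O)=[CH2:4]`

The bonds change in a ring of six atoms: C2, C1, C8 and C5 of the furan `CC[c:2]1[cH:1][cH:8][cH:5]o1`, and C6 and C4 of the aldehyde `[CH2:4]=[C:6](C)C=O`. C2 carries the ethyl group, and C6 carries both the methyl group and the aldehyde group. Two bonds form, C2-C4 and C5-C6. C2-C1 drops to a single bond, C8-C5 drops to a single bond and C4-C6 drops to a single bond, while C1-C8 rises to a double bond. The product is the oxygen-bridged bicycle `CC[C@]12C=C[C@H](O1)[C@](C)(C=O)C2`, and the saddle point located is the exo one, with the aldehyde partner s-cis.

How high is the barrier, and how does the number depend on the way it is quoted? One convention has to come before any value: barriers are counted from the separated molecules; unless something else is named they are given in electronic energy, in the gas phase, at ωB97M-V/def2-TZVP//B3LYP-D3(BJ)/def2-SVP. For this saddle point the calculation gives a 21.3 kcal/mol barrier in electronic energy above the separated molecules at ωB97M-V/def2-TZVP//B3LYP-D3(BJ)/def2-SVP in the gas phase.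

Now the kind of energy. With the vibrations at their ground level included, the result is a 22.5 kcal/mol barrier in electronic energy with zero-point energy above the separated molecules at ωB97M-V/def2-TZVP//B3LYP-D3(BJ)/def2-SVP in the gas phase. The thermal terms then lead to a 21.8 kcal/mol barrier in enthalpy above the separated molecules at ωB97M-V/def2-TZVP//B3LYP-D3(BJ)/def2-SVP in the gas phase. The free energy of activation is the free energy of the transition state counted from that of the starting molecules, and it is the quantity that enters the rate. Here it comes out as a 36.3 kcal/mol barrier in free energy (harmonic, 1 atm) above the separated molecules at ωB97M-V/def2-TZVP//B3LYP-D3(BJ)/def2-SVP in the gas phase. Treating the soft vibrations differently leaves a 36.4 kcal/mol barrier in free energy (low modes after Grimme, 1 atm) above the separated molecules at ωB97M-V/def2-TZVP//B3LYP-D3(BJ)/def2-SVP in the gas phase. Changing the standard state as well, the value quoted is a 34.5 kcal/mol barrier in free energy (low modes after Grimme, 1 M) above the separated molecules at ωB97M-V/def2-TZVP//B3LYP-D3(BJ)/def2-SVP in the gas phase.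

What do other levels make of the same structures? Side by side, on the geometries optimised at B3LYP-D3(BJ)/def2-SVP, the saddle point's and those of the minima on both sides, the barrier in electronic energy above the separated molecules in the gas phase comes to 16.6 kcal/mol at B3LYP-D3(BJ)/def2-SVP, 26.0 kcal/mol at B3LYP/6-31G(d), 21.4 kcal/mol at M06-2X/def2-TZVP, 13.1 kcal/mol at PBE0-D3(BJ)/def2-SVP and 21.3 kcal/mol at ωB97M-V/def2-TZVP. Read as shifts, set against B3LYP-D3(BJ)/def2-SVP, B3LYP/6-31G(d)//B3LYP-D3(BJ)/def2-SVP raises the barrier, counted from the separated molecules, by 9.4 kcal/mol, both in electronic energy in the gas phase. Likewise, set against B3LYP-D3(BJ)/def2-SVP, M06-2X/def2-TZVP//B3LYP-D3(BJ)/def2-SVP raises the barrier, counted from the separated molecules, by 4.8 kcal/mol, both in electronic energy in the gas phase. For the remaining functional, set against B3LYP-D3(BJ)/def2-SVP, PBE0-D3(BJ)/def2-SVP//B3LYP-D3(BJ)/def2-SVP lowers the barrier, counted from the separated molecules, by 3.5 kcal/mol, both in electronic energy in the gas phase.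

Which way does a solvent model move the number? For the polar medium, going from the gas phase to the SMD (solvation model based on density) continuum model of acetonitrile at B3LYP-D3(BJ)/def2-SVP, in electronic energy, lowers the barrier, counted from the separated molecules, by 1.3 kcal/mol. With the other treatment of it, going from the gas phase to a conductor-like polarizable continuum model of acetonitrile at B3LYP-D3(BJ)/def2-SVP, in electronic energy, lowers the barrier, counted from the separated molecules, by 1.7 kcal/mol. For the aromatic solvent, going from the gas phase to the SMD (solvation model based on density) continuum model of toluene at B3LYP-D3(BJ)/def2-SVP, in electronic energy, moves the barrier, counted from the separated molecules, by 0.2 kcal/mol, which counts as about the same.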